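`[H]/N=[C:9](/[C:7]#[CH:3])[N:8](C)C`

A: Look at the groups on the reacting atoms. C9 carries three things: an imine nitrogen with its hydrogen, a dimethylamino group bound through N8, and an ethynyl group bound through C7. The terminal carbon of that ethynyl group, C3, bears one hydrogen and nothing else.

B: And the change as drawn?

A: The step is `[H]/N=[C:9](/[C:7]#[CH:3])[N:8](C)C>>C[N:8](C)[CH:3]=[C:7]=[C:9]=N`.

B: Then the dimethylamino group travels from C9 to C3?

A: Yes. N8-C3 forms and N8-C9 breaks, in the same step. C7-C3 is drawn triple on the left and double on the right, and C9-C7 rises to a double bond. Both hydrogens stay on their atoms as drawn.

B: What shape do the reacting atoms take on the way?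

A: At the saddle point N8, C9, C7 and C3 form a ring of four atoms. That saddle point and the minima on both sides were optimised at B3LYP-D3(BJ)/def2-SVP in gas phase. Every other level here is a single point on those geometries.

B: Then two questions are open. How high is the barrier at each level, and does the reaction energy keep its sign at all four?

A: Barriers come first. Barriers are counted from the minimum at the reactant end of the path; unless something else is named they are given in electronic energy, in the gas phase, at B3LYP-D3(BJ)/def2-SVP. For this shift of an amino group, the calculation finds a 60.6 kcal/mol barrier in electronic energy above the minimum at the reactant end of the path at B3LYP-D3(BJ)/def2-SVP in the gas phase.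

B: And the single points?

A: The first of them gives a 61.8 kcal/mol barrier in electronic energy above the minimum at the reactant end of the path at B3LYP/def2-SVP//B3LYP-D3(BJ)/def2-SVP in the gas phase. The second brings a 62.3 kcal/mol barrier in electronic energy above the minimum at the reactant end of the path at M06-2X/def2-TZVP//B3LYP-D3(BJ)/def2-SVP in the gas phase. The third yields a 59.2 kcal/mol barrier in electronic energy above the minimum at the reactant end of the path at ωB97M-V/def2-TZVP//B3LYP-D3(BJ)/def2-SVP in the gas phase.

B: Now the two ends of the path, set against each other.

A: From the optimised minima comes a reaction energy in electronic energy between the minima at the two ends of the path at B3LYP-D3(BJ)/def2-SVP in the gas phase that comes to -5.2 kcal/mol. The first single point has a reaction energy in electronic energy between the minima at the two ends of the path at B3LYP/def2-SVP//B3LYP-D3(BJ)/def2-SVP in the gas phase that comes to -6.4 kcal/mol. The second has a reaction energy in electronic energy between the minima at the two ends of the path at M06-2X/def2-TZVP//B3LYP-D3(BJ)/def2-SVP in the gas phase that comes to 0.1 kcal/mol. The third has a reaction energy in electronic energy between the minima at the two ends of the path at ωB97M-V/def2-TZVP//B3LYP-D3(BJ)/def2-SVP in the gas phase that comes to 2.1 kcal/mol.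

B: How large is each shift of the barrier, counted against the level of the geometry?

A: Taking the single points in the same sequence, going from B3LYP-D3(BJ)/def2-SVP to B3LYP/def2-SVP//B3LYP-D3(BJ)/def2-SVP, in electronic energy in the gas phase, raises the barrier, counted from the minimum at the reactant end of the path, by 1.2 kcal/mol. Next, going from B3LYP-D3(BJ)/def2-SVP to M06-2X/def2-TZVP//B3LYP-D3(BJ)/def2-SVP, in electronic energy in the gas phase, raises the barrier, counted from the minimum at the reactant end of the path, by 1.7 kcal/mol. Finally, going from B3LYP-D3(BJ)/def2-SVP to ωB97M-V/def2-TZVP//B3LYP-D3(BJ)/def2-SVP, in electronic energy in the gas phase, lowers the barrier, counted from the minimum at the reactant end of the path, by 1.4 kcal/mol.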